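`C[CH2:8][OH:4].COC(=O)C[C@H](C)[CH:1]=[O:9]>>C[CH:8]=[O:4].COC(=O)C[C@H](C)[CH2:1][OH:9]`

`C[CH2:8][OH:4].C[C@H](c1ccccn1)[CH:1]=[O:9]>>C[CH:8]=[O:4].C[C@H](c1ccccn1)[CH2:1][OH:9]`

One class holds both reactions shown: taken from left to right as drawn, either one is an uncatalysed transfer of two hydrogens from an alcohol to a carbonyl group.

One group separates the two reactions: the (methoxycarbonyl)methyl member carries a (methoxycarbonyl)methyl group where the 2-pyridyl member carries a 2-pyridyl ring. On the left-hand side of each stand ethanol, with C8 bonded to O4, and an aldehyde whose carbonyl group is C1 and O9. On the right-hand side stand acetaldehyde, its carbonyl group now at C8 and O4, and a primary alcohol with its hydroxyl group on C1. For both members the right-hand side has two bonds that the left-hand side lacks: H8-C1 forms and H4-O9 forms. Two bonds are gone: H8-C8 breaks and O4-H4 breaks. C1-O9 drops to a single bond, and C8-O4 rises to a double bond. The changed group stands on the carbon next to C1, on both sides of each reaction, and that carbon is a stereocentre. In the (methoxycarbonyl)methyl member a methylene carbon links the stereocentre to the ester group, whose carbonyl carbon is three bonds from C1. In the 2-pyridyl member the stereocentre is bonded directly to the ring carbon next to the ring nitrogen.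

The four reaction energies are computed at B3LYP-D3(BJ)/def2-SVP for the gas phase; the same structures, optimised at B3LYP-D3(BJ)/def2-SVP, are used for both kinds of energy, and the harmonic frequencies come from that level; two reaction energies within 1.0 kcal/mol of each other are too close to call; otherwise the more negative one is named as the lower; a reaction energy is, for both members, the difference between the separate, relaxed molecules of the two sides, left-hand side subtracted from right-hand side; in the zero-point-corrected energy each molecule's electronic energy is raised by the zero-point energy of its harmonic vibrations.

The (methoxycarbonyl)methyl member has a reaction energy of -3.4 kcal/mol in electronic energy, the 2-pyridyl member one of -5.7 kcal/mol: the 2-pyridyl member is lower in reaction energy by 2.3 kcal/mol.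

The (methoxycarbonyl)methyl member's reaction energy in the zero-point-corrected energy amounts to -2.8 kcal/mol, the 2-pyridyl member's to -5.3 kcal/mol; the difference comes to 2.5 kcal/mol, and the lower value belongs to the 2-pyridyl member.

The 2-pyridyl member's reaction energy less the (methoxycarbonyl)methyl member's equals the energy of an exchange on paper, in which the 2-pyridyl member's reaction runs forwards and the (methoxycarbonyl)methyl member's backwards.

The (methoxycarbonyl)methyl member's reaction energy shifts by +0.6 kcal/mol between electronic energy and the zero-point-corrected energy; the 2-pyridyl member's shifts by +0.4 kcal/mol; the difference between the two changes by 0.2 kcal/mol, from -2.3 kcal/mol to -2.5 kcal/mol.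

The count for this class covers 242 pairs built from 215 reactions: a pair's difference changes by a median of 0.2 kcal/mol, against 0.3 kcal/mol for a reaction energy alone, both as sizes; in eight pairs out of ten the change is 0.4 kcal/mol or less; 153 pairs can be ranked in electronic energy, and in the zero-point-corrected energy the ranking is unchanged in 145, reversed in none and lost, as too close, in 8; that count includes this pair.

On a further pair from this class, take the difference as it stands in electronic energy and use that value in the zero-point-corrected energy: eight pairs out of ten stay within 0.4 kcal/mol; in 145 of the 153 ranked pairs the lower member stays the same; one reaction energy alone shifts by 0.3 kcal/mol in the median, more than the 0.2 kcal/mol of a difference but short of double; whether the harmonic treatment is right in itself, these counts do not say.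

For this pair the rule is off by 0.2 kcal/mol, a miss within the 0.4 kcal/mol that covers eight pairs in ten; in electronic energy as in the zero-point-corrected energy, the lower reaction energy belongs to the 2-pyridyl member.

How often such an estimate holds was counted on some computed cases of the class; for further cases it may hold less often.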